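Study note on one ring fragmentation. What the forecaster could see: the drawn structures, the bonds that change, the level and the medium. What it could not see: any number from the calculation, whether energy, distance or bond order.

The step as drawn: `CN(C)C(=O)c1ccc(-[c:3]2[n:2][s:5][c:8](=O)[o:9]2)cc1>>CN(C)C(=O)c1ccc([C:3]#[N+:2][S-:5])cc1.O=[C:8]=[O:9]`

As drawn, from left to right, this step is a loss of carbon dioxide from a 1,3,4-oxathiazol-2-one to a nitrile sulfide.

Reading the left side, the five-membered ring runs C3, N2, S5, C8, O9 and back to C3. C3 carries the aryl ring, and the dimethylamide group stands para to that link. C8 carries the exocyclic carbonyl oxygen. The two bonds that break are C3-O9 and S5-C8. On the right side, C8 and O9 leave as carbon dioxide, where C8-O9 is a double bond. C3 and N2 are joined by a triple bond, N2 has a formal positive charge, and S5 is the terminal atom with a formal negative charge. The aryl ring and the dimethylamide group are carried through unchanged as drawn.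

The forecaster pictured both ring bonds being cleaved together. It reasoned that little new bonding would compensate for that loss. The forecaster judged that this cost would set the height of the barrier, and that rings of this type would need heating. The forecaster reasoned that the sulfur-carbon bond would be the weaker and more polarizable of the two, and that S5 could accept the developing negative charge. The forecaster argued that C3-O9 should start out shorter and stronger. It expected S5-C8 to be the more stretched bond at the transition state. The forecaster pictured the carbon dioxide not yet linear and the nitrile not yet formed at that point. It concluded that the transition state would be central.

Now the calculation. The level is ωB97M-V/def2-TZVP//B3LYP-D3(BJ)/def2-SVP in the gas phase and the energies are given in electronic energy, unless something else is named; a barrier is counted from the reactant at its lowest located minimum.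

What separates the two ends of the step? The calculation has a 22.0 kcal/mol reaction energy in electronic energy between the separate, relaxed molecules of the two sides at ωB97M-V/def2-TZVP//B3LYP-D3(BJ)/def2-SVP in the gas phase.

And how high is the climb between them? The path passes over a barrier in electronic energy above the reactant at its lowest located minimum at ωB97M-V/def2-TZVP//B3LYP-D3(BJ)/def2-SVP in the gas phase that comes to 42.0 kcal/mol. The blind forecast of 33.0 kcal/mol for the barrier in electronic energy above the reactant at its lowest located minimum at ωB97M-V/def2-TZVP//B3LYP-D3(BJ)/def2-SVP in the gas phase came out 9.0 kcal/mol too low.

The saddle point carries a single imaginary frequency of 413i cm-1, and the path has a single stage.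

On to the geometry, beginning with the carbon-oxygen bond of the ring. The reactant has C3-O9 measuring 1.37 Å at the reactant end of the path, and the optimised saddle point has C3-O9 measuring 2.04 Å at the transition state. The forecast of 1.95 Å for C3-O9 came out 0.09 Å too short, which counts as a hit.

The sulfur side comes next. Here the reactant has S5-C8 measuring 1.79 Å at the reactant end of the path, and the saddle point has S5-C8 measuring 2.21 Å at the transition state. The forecast of 2.35 Å for S5-C8 came out 0.14 Å too long, which counts as a hit. But the forecast that S5-C8 would be the more stretched bond does not hold: C3-O9 has lengthened more.

Charges are IAO charges and bond orders are Wiberg bond orders in the IAO basis, at B3LYP-D3(BJ)/def2-SVP.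

What does the bonding look like at the top of the climb? The bond order of C3-O9 at the transition state, 0.27, is smaller than that of S5-C8, 0.51. Toward the products, the saddle point has a bond order of 2.22 for C3-N2 at the transition state beside a bond order of 1.55 for C8-O9.

The carbon of the departing fragment carries a charge of 0.37 e on C8 at the reactant end of the path and a charge of 0.52 e on C8 at the transition state. Its oxygen partner in that fragment carries a charge of -0.29 e on O9 at the reactant end of the path and a charge of -0.43 e on O9 at the transition state.

Then the motion across the saddle point. Of the stretching of the two breaking bonds in the imaginary mode, C3-O9 makes up 59%, and of the stretching of the two breaking bonds in the imaginary mode, S5-C8 makes up 41%. The computed path also comes with a synchronicity of 0.82 at the transition state.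

Last question for these notes: how far along is the structure at the top? C3-O9 has covered 74% of the way to its product bond order at the transition state, and S5-C8 has covered 51% of the way to its product bond order. The two breaking bonds have made 62% of their change in bond order on average. The blind forecast that the transition state would be central does not hold: the transition state is late.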